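`FC(F)[C:8]#[N+:1][S-:9].CC[CH:7]=[C:2](C)C`

The question is which quantity changes from member to member along with the barrier in the addition of a carbon-nitrogen-sulfur unit across a carbon-carbon double bond.

The position that varies is the group on C8, and four groups are tried there: difluoromethyl, methyl, cyanomethyl and hydrogen. Take the difluoromethyl member as drawn, `FC(F)[C:8]#[N+:1][S-:9].CC[CH:7]=[C:2](C)C>>CC[C@@H:7]1[S:9][N:1]=[C:8](C(F)F)[C:2]1(C)C`. Its three-atom partner is `FC(F)C#[N+][S-]`, and the methyl, cyanomethyl and hydrogen members carry `CC#[N+][S-]`, `N#CCC#[N+][S-]` and `C#[N+][S-]` in its place. The other reactant, `CC[CH:7]=[C:2](C)C`, is the same in all four: C2 bears two methyl groups, and C7 bears an ethyl group and a hydrogen.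

What happens in every member? Two bonds form, C8-C2 and S9-C7. C2-C7 drops to a single bond, and C8-N1, drawn triple in the reactant, is drawn double in the product. Each product is a five-membered ring holding one sulfur, one nitrogen and three carbons.

Where does the difference sit? The varied group stands directly on C8, the atom that takes up the new bond to C2, with N1 between C8 and S9. Three members join C8 to another carbon, and the hydrogen member stands apart with a hydrogen on C8. Among the three, the difluoromethyl carbon carries two fluorines and a hydrogen, the cyanomethyl carbon carries a cyano group and two hydrogens, and the methyl carbon carries three hydrogens.

Now to the height of the climb: barriers are counted from the separated molecules; unless something else is named they are given in electronic energy, in the gas phase, at ωB97M-V/def2-TZVP//B3LYP-D3(BJ)/def2-SVP. Pairing the difluoromethyl member with the methyl member, the barrier in electronic energy above the separated molecules at ωB97M-V/def2-TZVP//B3LYP-D3(BJ)/def2-SVP in the gas phase for the difluoromethyl member, 7.9 kcal/mol, is lower than that for the methyl member, 13.0 kcal/mol. Pairing the remaining two, the barrier in electronic energy above the separated molecules at ωB97M-V/def2-TZVP//B3LYP-D3(BJ)/def2-SVP in the gas phase for the hydrogen member, 10.9 kcal/mol, is higher than that for the cyanomethyl member, 8.9 kcal/mol. The calculation finds a range of 5.1 kcal/mol between the lowest and the highest value of the barrier in electronic energy above the separated molecules at ωB97M-V/def2-TZVP//B3LYP-D3(BJ)/def2-SVP in the gas phase in the series.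

How long are the two new bonds at the transition state? In rising order of the length of C8-C2 at the transition state: the hydrogen member, 2.20 Å; the methyl member, 2.26 Å, and the cyanomethyl member, 2.28 Å, and the difluoromethyl member, 2.28 Å, about the same. At the sulfur end, in rising order of the length of S9-C7 at the transition state: the methyl member, 2.77 Å; the cyanomethyl member, 2.86 Å; the difluoromethyl member, 2.91 Å, and the hydrogen member, 2.94 Å, about the same.

The next measure is bond order: by bond order is meant the Wiberg bond order in the IAO basis, at B3LYP-D3(BJ)/def2-SVP. How far has each new bond come at the transition state? C8-C2 has made 27% of its change in bond order at the transition state of the difluoromethyl member, and S9-C7 has made 22% of its change in bond order. C8-C2 has made 29% of its change in bond order at the transition state of the methyl member, and S9-C7 has made 26% of its change in bond order. C8-C2 has made 27% of its change in bond order at the transition state of the cyanomethyl member, and S9-C7 has made 23% of its change in bond order. C8-C2 has made 29% of its change in bond order at the transition state of the hydrogen member, and S9-C7 has made 23% of its change in bond order. As for the place on the path, the transition state is early in all four members.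

Now the reaction energies. In rising order of the reaction energy in electronic energy between the separate, relaxed molecules of the two sides at ωB97M-V/def2-TZVP//B3LYP-D3(BJ)/def2-SVP in the gas phase: the difluoromethyl member, -60.9 kcal/mol; the cyanomethyl member, -58.9 kcal/mol; the hydrogen member, -52.9 kcal/mol; the methyl member, -49.9 kcal/mol. Does the reaction energy go along with the barrier here? Among the four members, in every pair that differs in both, the lower barrier in electronic energy above the separated molecules at ωB97M-V/def2-TZVP//B3LYP-D3(BJ)/def2-SVP in the gas phase goes with the lower reaction energy between the separate, relaxed molecules of the two sides.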